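`N#C[C:3]#[N+:4][O-:9].O=C/[CH:8]=[CH:7]/c1ccco1`

Two bonds have to be made, C3-C8 and O9-C7, and none is broken outright. The partners are `N#C[C:3]#[N+:4][O-:9]`, in which C3 carries a cyano group and is drawn with a triple bond to N4, and `O=C/[CH:8]=[CH:7]/c1ccco1`, in which the C8-C7 double bond stands between an aldehyde group on C8 and a furyl ring on C7. The product is `N#C[C:3]1=[N:4][O:9][C@H:7](c2ccco2)[C@H:8]1C=O`. In it C3, N4, O9, C7 and C8 make up a ring of five atoms. Inside that ring C3-N4 drops to a double bond. The alkene bond C8-C7 drops to a single bond. N4 bears a formal positive charge and O9 a formal negative charge in the starting material, and neither atom is charged in the product as drawn. The reacting atoms form a ring of five atoms at the transition state as well, and the calculation describes the aldehyde carbonyl group there as s-cis to the reacting C8-C7 double bond.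

The drawn structures leave several things open. How high does the energy go on the way to the ring? Where on the way does the highest point lie? Do the carbon-carbon bond and the carbon-oxygen bond change at once, or one and then the other? And does the path pass through one stage or through several?

Two conventions are needed for the walk from the reactant end to the product end. For the energies, what follows is electronic energy at B3LYP-D3(BJ)/def2-SVP in the gas phase wherever nothing else is named, with each barrier counted from the complex of the two partners. For the bonds, bond orders are Wiberg bond orders in the IAO basis.

The place to look at is the pair of gaps between the two molecules, one at the carbon end of the three-atom unit and one at its oxygen end. In the calculation, at 24% of the stretch of the path in which the bonds change the electronic energy at B3LYP-D3(BJ)/def2-SVP in the gas phase is 15.6 kcal/mol above the complex of the two partners, with C3-C8 at 2.20 Å (bond order 0.27), O9-C7 at 2.46 Å (0.16). As for the saddle point itself, the transition state comes at 26% of the stretch of the path in which the bonds change. In terms of the bonds, judged by how far the bond changes have come, the transition state is early. The climb of the path comes out as a barrier in electronic energy above the complex of the two partners at B3LYP-D3(BJ)/def2-SVP in the gas phase that comes to 15.6 kcal/mol. A single-point energy on the same geometries yields a barrier in electronic energy above the complex of the two partners at ωB97M-V/def2-TZVP//B3LYP-D3(BJ)/def2-SVP in the gas phase that comes to 17.5 kcal/mol.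

Beyond the saddle point the question is the sequence of the two closures. On this the computed bond orders are clear: along the path C3-C8 changes before O9-C7. Each bond has its own midpoint, for C3-C8 reaches half of its change at 37% of the stretch of the path in which the bonds change, whereas O9-C7 reaches half of its change at 63% of that stretch. On the number of stages, the path has a single stage.

What remains to be inspected is the ring close to the product end, where both contacts can be set against ordinary single bonds. There, at 98% of the stretch of the path in which the bonds change the electronic energy at B3LYP-D3(BJ)/def2-SVP in the gas phase is 19.1 kcal/mol below the complex of the two partners, with C3-C8 at 1.53 Å (bond order 0.94), O9-C7 at 1.62 Å (0.78).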